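I begin with what is drawn. The methyl member is `C[CH:8](O)[C:5](=O)[NH:1]CN`, the amino member is `NC[NH:1][C:5](=O)[CH:8](N)O`. Both are amides. N1 carries H1 and is bonded to the carbonyl carbon C5. C5 is bonded to C8. C8 carries a hydroxyl group, one hydrogen and the group that varies: methyl in one member, amino in the other. Everything on the nitrogen side is common to both.

Now the bonds. I write the methyl case out: `C[CH:8](O)[C:5](=O)[NH:1]CN>>C[CH2:8]O.NC[N:1]=[C:5]=O`. C8-H1 forms. N1-H1 breaks. C8-C5 breaks. The four reacting atoms N1, H1, C8 and C5 make a ring of four atoms at the transition state. The products are an alcohol and `NCN=C=O`, the latter in both members.

Where does the varied group sit? Directly on C8. That atom takes part in the forming bond C8-H1 and in the breaking bond C8-C5. I note that and go on.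

What would one expect from the structures alone? The forecaster reasoned that C8 would carry developing positive charge at the transition state. It reasoned that the hydrogen would arrive on C8 in hydride-like fashion. The forecaster thought the amino lone pair would stabilise such a carbon by direct donation, and that methyl would offer only weak help. The forecaster expected the amino member to have the lower barrier, with a clear gap.

I need energies now, and their convention: barriers are counted from the reactant as the data set optimised it on its own; unless something else is named they are given in electronic energy, in the gas phase, at B3LYP-D3/TZVP. The energies are the RGD1 data set's own, at B3LYP-D3/TZVP; the set assigned each saddle point to its reaction with a trained classifier and reports no path followed from any of them at a DFT level; bond orders and charges are ours, at B3LYP-D3(BJ)/def2-SVP on the data set's geometries. On which member has which barrier: the blind forecast that the amino member would have the lower barrier does not hold: the barrier in electronic energy at B3LYP-D3/TZVP in the gas phase (above the reactant as the data set optimised it on its own) for the methyl member, 86.9 kcal/mol, is lower than that for the amino member, 90.0 kcal/mol. As for the size of the gap, the blind forecast of 5.0 kcal/mol for the gap by which the amino member would lie below the other, both barriers taken in electronic energy at B3LYP-D3/TZVP in the gas phase (above the reactant as the data set optimised it on its own), came out 8.1 kcal/mol too large. Set member against member, the barrier in electronic energy at B3LYP-D3/TZVP in the gas phase (above the reactant as the data set optimised it on its own) of the amino member lies 3.1 kcal/mol above that of the methyl member.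

Next I look at each saddle point. One definition comes in here: by bond order is meant the Wiberg bond order in the IAO basis, at B3LYP-D3(BJ)/def2-SVP on the data set's geometries. The group stands on C8. I ask about C8-C5 at once. Here C8-C5 at the transition state of the amino member, 1.99 Å, is longer than that bond at the transition state of the methyl member, 1.95 Å. For the other quantities, the two members are about the same in the C8-H1 distance, the N1-H1 distance, the share of its change in bond order that C8-H1 has made, the share of its change in bond order that N1-H1 has made and the share of its change in bond order that C8-C5 has made, all at the transition state.

I want all the distances of the four-membered ring. The methyl member shows lengths of 1.39 Å for C8-H1 and 1.37 Å for N1-H1 and 1.95 Å for C8-C5 at the transition state of the methyl member. The amino member shows lengths of 1.40 Å for C8-H1 and 1.34 Å for N1-H1 and 1.99 Å for C8-C5 at the transition state of the amino member.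

Now the hydrogen, member by member. In the methyl case, N1-H1 is further along than C8-H1 at the transition state of the methyl member. For the other member, at the transition state of the amino member, C8-H1 is less advanced than N1-H1, and at the transition state of the amino member, C8-H1 is less advanced than C8-C5. On position, the transition state is central in both members.

What remains is the product side of the step. There the reaction energy in electronic energy at B3LYP-D3/TZVP in the gas phase (between the molecules of the two sides, each as the data set optimised it on its own) for the amino member, 24.0 kcal/mol, is higher than that for the methyl member, 21.8 kcal/mol.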